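`F[C:7]F.C[C:8](F)=[CH2:5]>>C[C@@:8]1(F)[C:7](F)(F)[CH2:5]1`

`F[C:7]F.C[C:8](Cl)=[CH2:5]>>C[C@@:8]1(Cl)[C:7](F)(F)[CH2:5]1`

The pair shown is made of two reactions of a single class: from left to right as drawn, an addition of a singlet carbene to an alkene (cyclopropanation) each time.

The one change between the two structures is the halogen on C8: fluorine in the fluoro member, chlorine in the chloro member. On the left-hand side of each reaction stand two separate molecules. One is the carbene, whose carbon C7 carries two fluorine atoms. The other is the alkene, with its methylene end C5 doubly bonded to C8, and C8 also carrying a methyl group. On the right-hand side stands one molecule, built on a three-membered ring. For both members its new bonds are C7-C5 and C7-C8, and the C5-C8 double bond drops to a single bond, with no bond gone entirely. The changed halogen sits directly on C8, an atom whose bonds change: as an alkene substituent on the left-hand side and as a ring substituent on the right-hand side.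

Reactants and products keep their gas-phase structures, and the solvent model is applied to these in a single-point calculation; a difference of 1.0 kcal/mol or less is too close to call; above that, the lower reaction energy is the more negative or less positive one; neither the kind of energy nor the level changes: each number is an electronic reaction energy at B3LYP-D3(BJ)/def2-SVP; for both members the reaction energy is taken between the separate, relaxed molecules of the two sides, right-hand side less left-hand side.

In the gas phase the fluoro member shows a reaction energy of -48.9 kcal/mol, the chloro member one of -51.1 kcal/mol; the chloro member's reaction energy is the lower of the two, by 2.2 kcal/mol.

For the reaction energy in a conductor-like polarizable continuum model of acetonitrile the calculation returns -48.8 kcal/mol for the fluoro member and -51.0 kcal/mol for the chloro member; the difference comes to 2.2 kcal/mol, and the lower value belongs to the chloro member.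

Subtracting the fluoro member's reaction energy from the chloro member's gives the energy of a formal exchange: the chloro member's reaction forwards, the fluoro member's backwards.

On going from the gas phase to the conductor-like model of acetonitrile the reaction energy of the fluoro member shifts by +0.1 kcal/mol, the one of the chloro member by +0.1 kcal/mol; the difference is -2.2 kcal/mol both times: unchanged to the tenth.

For this class the count runs over 106 pairs, which draw on 78 reactions: one reaction energy shifts by 0.4 kcal/mol and a pair's difference by 0.2 kcal/mol (median sizes); in eight pairs out of ten the difference changes by 0.5 kcal/mol at most; a lower member can be named in the gas phase in 65 pairs: in the conductor-like model of acetonitrile the same member is lower in 64, the other in none, and the call is too close in 1; this pair is part of that count.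

Given a further pair from this class, the difference in the conductor-like model of acetonitrile can be put equal to the one in the gas phase, a rule that is off by 0.5 kcal/mol or less eight times out of ten; the lower member stays the lower in 64 of 65 pairs that can be ranked; for a single reaction energy the median shift is 0.4 kcal/mol, two times the difference's 0.2 kcal/mol or more; agreement between the two settings is counted; the accuracy of the continuum model is a separate matter.

In this pair the difference is the same to the tenth at both settings, within the rule's 0.5 kcal/mol; in the gas phase as in the conductor-like model of acetonitrile, the lower reaction energy belongs to the chloro member.

How often such an estimate holds was counted on some computed cases of the class; for further cases it may hold less often.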